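Question: how high is the barrier for the ring closure of `[H]/[N:6]=[CH:9]\C` with `[CH2:1]=[C:8](C)N` to `CC1CC(C)(N)N1`, and what does that number become when other levels of theory are applied to the same optimised structures?

Answer. Two bonds have to be made. C1-C9 forms between the methylene end of the enamine and the carbon of the imine. C8-N6 forms between the carbon that bears the amino and methyl groups and the nitrogen of the imine. No bond is broken outright. C8-C1 drops to a single bond, and C9-N6 drops to a single bond as well. With labels, the step is `[H]/[N:6]=[CH:9]\C.C[C:8](N)=[CH2:1]>>C[C:8]1(N)[NH:6][CH:9](C)[CH2:1]1`. The product as drawn is a ring of one nitrogen and three carbons, in which N6 keeps its hydrogen and C9 keeps its methyl group. At the saddle point the reacting atoms C1, C9, N6 and C8 form a ring of four atoms.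

The saddle point and the minima on both sides of it were optimised at B3LYP-D3(BJ)/def2-SVP in the gas phase; every other level enters as a single point on these structures. Three things are open. How high does the saddle point lie over the two separate molecules? What does each of the other levels make of the climb? How large is the share of the dispersion term? A convention is needed for the energies: what follows is electronic energy at B3LYP-D3(BJ)/def2-SVP in the gas phase wherever nothing else is named, with each barrier counted from the separated molecules.

The geometry's own level is the starting point, and the calculation finds a 43.9 kcal/mol barrier in electronic energy above the separated molecules at B3LYP-D3(BJ)/def2-SVP in the gas phase. With the dispersion term left out, the same structures give a 49.9 kcal/mol barrier in electronic energy above the separated molecules at B3LYP/def2-SVP//B3LYP-D3(BJ)/def2-SVP in the gas phase. The next level in the series yields a 46.4 kcal/mol barrier in electronic energy above the separated molecules at M06-2X/def2-TZVP//B3LYP-D3(BJ)/def2-SVP in the gas phase. The remaining level returns a 45.4 kcal/mol barrier in electronic energy above the separated molecules at ωB97M-V/def2-TZVP//B3LYP-D3(BJ)/def2-SVP in the gas phase.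

Now the shifts, taken in the same order of levels. As for the dispersion term, at B3LYP-D3(BJ)/def2-SVP, in electronic energy, the D3(BJ) dispersion term lowers the barrier, counted from the separated molecules, by 6.0 kcal/mol. Set against B3LYP-D3(BJ)/def2-SVP, M06-2X/def2-TZVP//B3LYP-D3(BJ)/def2-SVP raises the barrier, counted from the separated molecules, by 2.5 kcal/mol, both in electronic energy in the gas phase. Set against B3LYP-D3(BJ)/def2-SVP, ωB97M-V/def2-TZVP//B3LYP-D3(BJ)/def2-SVP raises the barrier, counted from the separated molecules, by 1.5 kcal/mol, both in electronic energy in the gas phase.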